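`C[n:8]1[n:5][n:2][c:9](-c2ccc(-c3ccc(Cl)cc3)cc2)[n:4]1`

Four bonds between labelled atoms concern you in this step, C9-N2, N8-N5, C9-N4 and N5-N2, and you can find them all in the drawing: `C[n:8]1[n:5][n:2][c:9](-c2ccc(-c3ccc(Cl)cc3)cc2)[n:4]1>>C[N-:8][N+:4]#[C:9]c1ccc(-c2ccc(Cl)cc2)cc1.[N:5]#[N:2]`. The step drawn here, read from left to right, is a loss of dinitrogen from a 2,5-disubstituted tetrazole to a nitrile imine.

What do you have on the left? One molecule, `C[n:8]1[n:5][n:2][c:9](-c2ccc(-c3ccc(Cl)cc3)cc2)[n:4]1`, whose five-membered ring runs N8, N5, N2, C9, N4 and closes back on N8. Four of those ring atoms are nitrogen, and the fifth is the carbon C9.

Where are the substituents? N8 carries a methyl group. C9 carries a benzene ring, and that ring bears, at its opposite position, a second benzene ring with a chlorine atom at its own opposite position. N5, N2 and N4 carry no substituent at all.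

Which bonds have to break? Two of them: C9-N2 and N8-N5. Look at where they lie. Each one ties the pair N5 and N2 to the rest of the ring, one at either end of that pair. N4 and N8 stay bonded to each other, and both substituents stay where they are.

Does anything form? The drawing has two bonds breaking and none forming. The other two labelled bonds already exist on the left, and both are drawn as triple bonds on the right.

So what is new on the right? There are two molecules and the ring is open. One is dinitrogen, `[N:5]#[N:2]`, with its triple bond N5-N2. The other is `C[N-:8][N+:4]#[C:9]c1ccc(-c2ccc(Cl)cc2)cc1`, with a triple bond C9-N4, a formal positive charge on N4 and a formal negative charge on N8.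

Both barriers count from the reactant at its lowest located minimum, at B3LYP-D3(BJ)/def2-SVP in the gas phase, with geometries and harmonic frequencies of that level; in this class one molecule passes through the saddle point. Added here is the change in zero-point energy, the energy that a molecule's vibrations keep even at absolute zero. 44.0 kcal/mol in electronic energy, 40.2 kcal/mol with zero-point energy: a correction of -3.8 kcal/mol. 197 reactions counted for the class: a median correction of -3.7 kcal/mol, four in five between -3.9 kcal/mol and -3.6 kcal/mol. What to try on a further reaction of the class: take off 3.7 kcal/mol, allow a margin of 0.2 kcal/mol; at least four cases in five stayed inside that. Here: 40.3 kcal/mol with the median correction, 40.2 kcal/mol by the calculation: 0.1 kcal/mol apart, inside the margin.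

How often such an estimate holds was counted on some computed cases of the class; for further cases it may hold less often.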